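Bonds to make and break in `Fc1ccc([C:3]#[N+:4][CH2-:9])cc1.c1ccc([C:5]#[CH:2])nc1>>Fc1ccc([C:3]2=[N:4][CH2:9][CH:2]=[C:5]2c2ccccn2)cc1`: C3-C5 and C9-C2 form, and no bond is drawn as breaking.

The step drawn here, read from left to right, is a 1,3-dipolar cycloaddition of a nitrile ylide to an alkyne.

Left-hand molecule, the ylide: C3 is triple-bonded to N4, which carries the formal plus charge, and N4 is singly bonded to C9, a methylene end with the formal minus charge. C3 also carries a phenyl ring with a fluorine para to it. Second molecule, the alkyne: C5 and C2 share the triple bond. C2 is the terminal carbon with one hydrogen, and C5 bears a pyridine ring, attached through the ring carbon next to the pyridine nitrogen.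

Pairing of ends: C3 of the ylide bonds to the substituted alkyne carbon C5, and the methylene carbon C9 bonds to the terminal carbon C2. In the product, the atoms C3, N4, C9, C2 and C5 make up a five-membered ring. The drawing has no formal charge on N4 or C9 any more. C3 has a double bond to N4, C5-C2 is drawn as a double bond, and C9 is a saturated ring carbon with two hydrogens, between N4 and C2. The fluorophenyl ring and the pyridine ring stand on neighbouring ring atoms, C3 and C5.

The structures are the gas-phase ones throughout, and a solvent model is laid on them in single-point calculations; barriers are heights above the separated molecules; the level is B3LYP-D3(BJ)/def2-SVP throughout, and the kind of energy is electronic. From the gas phase to a conductor-like polarizable continuum model of acetonitrile this step's barrier goes from 2.3 kcal/mol to 4.1 kcal/mol, a shift of +1.8 kcal/mol with the change of medium. With 305 steps of this class counted, the median of the shifts is +1.8 kcal/mol, and +1.1 kcal/mol to +2.6 kcal/mol is the span of eight in ten; this step belongs to those counted and lies within that span. Where a further step of this class comes in, add 1.8 kcal/mol to the value in the gas phase, and the result estimates that step's barrier in the conductor-like model of acetonitrile, plus or minus 0.8 kcal/mol, the farthest that the span runs from its median; that margin is on the change of medium alone. Put to this step, the rule gives 2.3 kcal/mol plus 1.8 kcal/mol, or 4.1 kcal/mol: to the tenth the barrier computed in the conductor-like model of acetonitrile; had nothing been added, 1.8 kcal/mol would lie between the two.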